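As drawn in `O=C1CC[N+:1](=[CH2:5])[N-:7]1.c1csc([C:6]#[CH:2])c1>>O=C1CC[N:1]2[CH2:5][CH:2]=[C:6](c3cccs3)[N:7]12`, a methylene group, C5, stands on the positively charged ring nitrogen N1, and the neighbouring ring nitrogen N7, with its negative formal charge, carries the ring carbonyl group. The step drawn here, read from left to right, is a 1,3-dipolar cycloaddition of an azomethine imine to an alkyne. In `[CH2:5]=[N+:1]1CCC(=O)[N-:7]1` the two nitrogens belong to a five-membered ring that also holds the carbonyl carbon and two methylene carbons; C5 stands outside this ring, double-bonded to N1. In `[CH:2]#[C:6]c1cccs1` the triple bond joins C2, a terminal carbon bearing one hydrogen, to C6, which bears a thiophene ring through the ring carbon next to sulfur. Two bonds form: C5-C2 and N7-C6. C5-N1 drops to a single bond, and C2-C6 drops from a triple bond to a double bond. The product holds a new five-membered ring of N1, C5, C2, C6 and N7, fused to the original ring through the two nitrogens, and it carries no formal charge on N1 or N7. Geometries from B3LYP-D3(BJ)/def2-SVP; on them electronic energies in the gas phase, barriers from the separated molecules. From B3LYP-D3(BJ)/def2-SVP to B3LYP-D3(BJ)/def2-TZVP this step's barrier goes from 2.6 kcal/mol to 6.9 kcal/mol: by +4.3 kcal/mol. In its class the 392 steps computed alike have a median move of +4.2 kcal/mol; eight of ten of those steps lie between +3.2 kcal/mol and +5.2 kcal/mol: this step lies inside that span. The rule to carry over to a next step of this class computed alike: barrier at B3LYP-D3(BJ)/def2-SVP plus the class's median gives the barrier at B3LYP-D3(BJ)/def2-TZVP, within 1.0 kcal/mol for eight of ten or more of the steps counted. Left as they are, this step's two barriers are 4.3 kcal/mol apart; counting the median in, the sum is 6.8 kcal/mol, the distance 0.1 kcal/mol: within the allowance. The 392 steps counted include this step.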